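`[H]/[N:3]=[CH:9]/C(=C)[C:8](C)([OH:6])[CH:2]=C`

A hydroxyl group, a methyl group and a vinyl group sit on C8 in the step `[H]/[N:3]=[CH:9]/C(=C)[C:8](C)([OH:6])[CH:2]=C>>C=C([CH:9]([NH2:3])[CH:2]=C)[C:8](C)=[O:6]`. Steps of two public data sets, computed anew, with the same pattern of forming, breaking and order-changing bonds between the same elements make up its class. The reactant `[H]/[N:3]=[CH:9]/C(=C)[C:8](C)([OH:6])[CH:2]=C` is a tertiary alcohol and an imine in one molecule, and no atom in it carries a formal charge. O6 is the hydroxyl oxygen and holds H6. C2 is the inner carbon of the vinyl group; it bears one hydrogen and is joined to a terminal methylene end. N3 is the imine nitrogen, with one hydrogen of its own, and C9, its partner in the carbon-nitrogen double bond, bears one hydrogen as well. C8 and C9 are both attached to the same unlabelled carbon, which carries a terminal methylene group of its own, so C8 and C9 stand one atom apart and share no bond. Two bonds form in this step, C9-C2 and N3-H6, and two break, C8-C2 and O6-H6. The vinyl group changes its carbon, from C8 to C9, across the unlabelled carbon, and H6 crosses from O6 to N3. C8-O6 rises to a double bond and C9-N3 drops to a single bond. At the saddle point the reacting atoms form a ring of six atoms, C9, C2, C8, O6, H6 and N3 in turn; the unlabelled carbon stands outside it. The product `C=[CH:2][CH:9]([NH2:3])C(=C)[C:8](C)=[O:6]` is a ketone at C8, whose other substituents are the methyl group and the unlabelled carbon with its methylene group; C9 now bears an amino group, built on N3 and H6, and the vinyl group through C2. Counted from the minimum at the reactant end of the path: electronic energies, gas phase, geometries from B3LYP-D3(BJ)/def2-SVP throughout. -1.0 kcal/mol: by so much this step's barrier moves from B3LYP/def2-SVP, 56.9 kcal/mol, to B3LYP-D3(BJ)/def2-SVP, 55.9 kcal/mol. Of its class 31 steps are computed alike: for them that move has a median of -0.7 kcal/mol, and eight of ten lie between -1.4 kcal/mol and +0.1 kcal/mol: this step lies inside that span. What to allow for on a next step of this class computed alike: 0.8 kcal/mol around the barrier at B3LYP/def2-SVP with the class's median added, as in eight of ten or more of these steps. This step's own sum, 56.2 kcal/mol, misses its barrier at B3LYP-D3(BJ)/def2-SVP by 0.3 kcal/mol: within the allowance; taken as it is, the barrier at B3LYP/def2-SVP misses that at B3LYP-D3(BJ)/def2-SVP by 1.0 kcal/mol; this step is one of the 31 steps counted.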